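Notes to self on the epoxidation of a fluoroalkene by a peracid, `C[C:8](F)=[CH2:6].C[C:5](=[O:10])[O:4][OH:9]>>C[C@@:8]1(F)[CH2:6][O:9]1.C[C:5]([OH:10])=[O:4]`.

Start with what is drawn. The alkene `C[C:8](F)=[CH2:6]` has two unlike ends. C8 carries a methyl group and a fluorine; C6 is a plain methylene end. The peracid `C[C:5](=[O:10])[O:4][OH:9]` has a methyl group on the carbonyl carbon C5. C5 is double-bonded to O10 and single-bonded to O4. O4 is joined to the outer oxygen O9, and O9 holds H9. The products are the epoxide `C[C@@]1(F)CO1`, a three-membered ring made of two carbons and one oxygen, and acetic acid `CC(=O)O`.

Bookkeeping of the bonds. O9 is the oxygen that ends up in the epoxide, so C6-O9 forms and C8-O9 forms. To set O9 free, O9-O4 breaks and O9-H9 breaks. The hydrogen is picked up by the former carbonyl oxygen, so H9-O10 forms. In the drawn acid the roles of the two oxygens on C5 are swapped: O4-C5 rises to a double bond, C5-O10 drops to a single bond. In the epoxide C6-C8 drops to a single bond.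

Questions to carry along the path. Where does the transition state lie in the stretch in which the bonds change? Does the hydrogen move while the peroxide bond opens, or at some other point? How high is the barrier?

Conventions, so I don't mix things up when rereading: the level is B3LYP-D3(BJ)/def2-SVP in the gas phase and the energies are given in electronic energy, unless something else is named; a barrier is counted from the complex of the two partners. Also, the bond orders are of Wiberg's kind, in the IAO basis.

Reactant end. Things to look at here: the two distances from O9 to the alkene carbons, the length of the peroxide bond, and where H9 stands between O9 and O10. In the calculation, 4% into the stretch of the path in which the bonds change, the electronic energy at B3LYP-D3(BJ)/def2-SVP in the gas phase stands at 9.9 kcal/mol above the complex of the two partners; C6-O9 is 2.42 Å long (bond order 0.06), C8-O9 is 2.42 Å long (0.05), H9-O10 is 1.71 Å long (0.11), O9-H9 is 0.99 Å long (0.75), O9-O4 is 1.50 Å long (0.90).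

Next stop is the top of the profile. Same five bonds, same reading order: the two carbon-oxygen contacts, then the hydrogen between its two oxygens, then the peroxide bond. Locating it: the transition state comes at 41% of the stretch of the path in which the bonds change. At that place, 41% into the stretch of the path in which the bonds change, the electronic energy at B3LYP-D3(BJ)/def2-SVP in the gas phase stands at 19.8 kcal/mol above the complex of the two partners; C6-O9 is 2.03 Å long (bond order 0.35), C8-O9 is 2.09 Å long (0.25), H9-O10 is 1.58 Å long (0.17), O9-H9 is 1.02 Å long (0.69), O9-O4 is 1.86 Å long (0.50). On its character, judged by how far the bond changes have come, the transition state is early.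

Now the question of sequence, taking the peroxide bond and the hydrogen as the pair to compare. For the computed path, along the path O9-O4 changes before O9-H9. For the two bonds to the hydrogen itself, along the path H9-O10 and O9-H9 change together. On the alkene side, along the path C6-O9 changes before H9-O10. Does that make separate stages? The analysis of the whole path says that along the path the bonds change in one stage.

Last, the height of the barrier. The optimised path has a 19.8 kcal/mol barrier in electronic energy above the complex of the two partners at B3LYP-D3(BJ)/def2-SVP in the gas phase. A single-point energy on the same geometries yields a 28.6 kcal/mol barrier in electronic energy above the complex of the two partners at ωB97M-V/def2-TZVP//B3LYP-D3(BJ)/def2-SVP in the gas phase.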